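I start with what is drawn. One partner is `[CH2:8]=[O:6]`, a carbon-oxygen double bond, O6 to C8, with only hydrogens on C8. The other is `C/[C:3](=[O+:2]\[O-:1])C(C)C`. Its C3 carries a methyl group and an isopropyl group and is double-bonded to O2, which bears the positive formal charge. O1 hangs on O2 and bears the negative one. The product is `CC(C)[C@@:3]1(C)[O:6][CH2:8][O:1][O:2]1`, a five-membered ring with three oxygens. C3-O6 forms. O1-C8 forms. C3-O2 drops to a single bond, and so does O6-C8.

How high is the climb? The forecaster reasoned that the alkyl groups on C3 stabilise the charged three-atom unit and make the approach of O6 somewhat harder. It reasoned that the unsubstituted carbonyl partner should be the easiest one to attack. The forecaster thought the oxygen-oxygen species is rich in energy, so the saddle point should lie slightly above the free partners. For the reaction energy, the forecaster argued that two pi bonds become two sigma bonds and that the formal charges vanish, so a strong release was expected.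

Now I need a convention: what follows is electronic energy at ωB97M-V/def2-TZVP on geometries from B3LYP-D3(BJ)/def2-SVP in the gas phase wherever nothing else is named, with each barrier counted from the separated molecules. For this saddle point I get a barrier in electronic energy above the separated molecules at ωB97M-V/def2-TZVP//B3LYP-D3(BJ)/def2-SVP in the gas phase that comes to -9.2 kcal/mol. On the climb, the blind forecast of 4.0 kcal/mol for the barrier in electronic energy above the separated molecules at ωB97M-V/def2-TZVP//B3LYP-D3(BJ)/def2-SVP in the gas phase came out 13.2 kcal/mol too high. The blind forecast of -50.0 kcal/mol for the reaction energy in electronic energy between the separate, relaxed molecules of the two sides at ωB97M-V/def2-TZVP//B3LYP-D3(BJ)/def2-SVP in the gas phase came out 3.8 kcal/mol too high.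

Next, the kind of energy. Zero-point energy is the vibrational energy that a molecule keeps even in its lowest state. Adding it, going from electronic energy to electronic energy with zero-point energy at B3LYP-D3(BJ)/def2-SVP in the gas phase raises the barrier, counted from the separated molecules, by 2.7 kcal/mol. With thermal terms I find a barrier in enthalpy above the separated molecules at ωB97M-V/def2-TZVP//B3LYP-D3(BJ)/def2-SVP in the gas phase that comes to -7.5 kcal/mol. Then comes a barrier in free energy (harmonic, 1 atm) above the separated molecules at ωB97M-V/def2-TZVP//B3LYP-D3(BJ)/def2-SVP in the gas phase that comes to 4.3 kcal/mol. Treating the low modes differently yields a barrier in free energy (low modes after Grimme, 1 atm) above the separated molecules at ωB97M-V/def2-TZVP//B3LYP-D3(BJ)/def2-SVP in the gas phase that comes to 4.7 kcal/mol. Changing the standard state as well leaves a barrier in free energy (low modes after Grimme, 1 M) above the separated molecules at ωB97M-V/def2-TZVP//B3LYP-D3(BJ)/def2-SVP in the gas phase that comes to 2.9 kcal/mol.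

Now the level, same geometries: with the saddle point and the minima on both sides kept as optimised at B3LYP-D3(BJ)/def2-SVP, the barrier in electronic energy above the separated molecules in the gas phase comes to -12.2 kcal/mol at B3LYP-D3(BJ)/def2-SVP, -8.5 kcal/mol at M06-2X/def2-TZVP, -9.0 kcal/mol at PBE0-D3(BJ)/def2-TZVP and -9.2 kcal/mol at ωB97M-V/def2-TZVP. Against the geometry's own level, going from B3LYP-D3(BJ)/def2-SVP to M06-2X/def2-TZVP//B3LYP-D3(BJ)/def2-SVP, in electronic energy in the gas phase, raises the barrier, counted from the separated molecules, by 3.7 kcal/mol. Likewise, going from B3LYP-D3(BJ)/def2-SVP to PBE0-D3(BJ)/def2-TZVP//B3LYP-D3(BJ)/def2-SVP, in electronic energy in the gas phase, raises the barrier, counted from the separated molecules, by 3.2 kcal/mol.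

The medium is left. Going from the gas phase to a conductor-like polarizable continuum model of toluene at B3LYP-D3(BJ)/def2-SVP, in electronic energy, raises the barrier, counted from the separated molecules, by 2.8 kcal/mol. Going from the gas phase to a conductor-like polarizable continuum model of acetonitrile at B3LYP-D3(BJ)/def2-SVP, in electronic energy, raises the barrier, counted from the separated molecules, by 5.4 kcal/mol.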